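Here is today's case, with the labels on the reacting atoms: `CC(C)C/[C:2]([CH:9]=[CH2:6])=[CH:1]/[CH:7]=[C:3]=O>>CC(C)C[C:2]1=[CH:9][CH2:6][C:3](=O)[CH:7]=[CH:1]1`. What sits where? Start at C3: it carries a doubly bonded oxygen and a double bond to C7, so you are looking at a ketene, with C3 as its central carbon. C7 bears one hydrogen and is joined to C1, which bears one hydrogen as well. C1 is doubly bonded to C2, and C2 is the branch point: it holds the isobutyl group and a vinyl group made of C9 and C6. C6 is the methylene end of that vinyl group.

Now walk along the chain: C3, C7, C1, C2, C9, C6. That is six carbons in a row, with three double bonds alternating with two single bonds. The drawing places C7 and C9 on the same side of the double bond C1-C2, and the two ends of the row are C3 and C6.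

What does the right-hand side show you? The product is a six-membered ring ketone. Which bonds change on the way there? One bond forms, C3-C6, and none breaks. Around the ring, C3-C7 drops to a single bond, C7-C1 rises to a double bond, C1-C2 drops to a single bond, C2-C9 rises to a double bond, and C9-C6 drops to a single bond. C3 keeps its oxygen, and C6 becomes a ring methylene. No hydrogen moves, and the isobutyl group stays on C2.

How high is the pass to that ring?

Each number in a solvent rests on single points at the gas-phase geometries, in electronic energy at B3LYP-D3(BJ)/def2-SVP, and is set against the gas phase; the barrier is counted from the minimum at the reactant end of the path; up to 0.5 kcal/mol counts as about the same. The calculation finds a barrier of 6.0 kcal/mol in the gas phase for this ring closure. In the conductor-like model acetonitrile lowers the barrier by 0.5 kcal/mol and toluene lowers it by 0.3 kcal/mol: both count as about the same as in the gas phase. In SMD acetonitrile lowers the barrier by 0.6 kcal/mol and toluene lowers it by 0.5 kcal/mol: the second counts as about the same as in the gas phase. Which of the two continuum models is used, the conductor-like one or SMD, moves the barrier by no more than 0.5 kcal/mol for either solvent. By charge is meant the IAO charge. The labelled atoms are the six chain carbons C1, C2, C3, C6, C7 and C9 as drawn, and at them C3-C6 forms, C7-C1 and C2-C9 rise to double bonds, and C3-C7, C1-C2 and C9-C6 drop to single bonds. The labelled atoms bear about as much charge, whatever its sign, at the transition state as at the reactant end of the path. In every 100 steps computed alike whose labelled atoms bear about as much charge, signs aside, at the transition state, acetonitrile in the conductor-like model lowers the barrier in 51, raises it in 16 and leaves it about the same in 33: this step belongs to the 33 with about the same barrier; in SMD acetonitrile lowers this step's barrier.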